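Which bonds have to be made and broken in `O=[c:1]1[o:7][c:9](-c2ccc(-c3ccoc3)o2)[n:3][s:8]1>>O=[C:1]=[O:7].c1cc(-c2ccc([C:9]#[N+:3][S-:8])o2)co1`?

The step drawn here, read from left to right, is a loss of carbon dioxide from a 1,3,4-oxathiazol-2-one to a nitrile sulfide.

Two bonds break, C9-O7 and S8-C1, and both belong to the five-membered ring of the reactant. No two atoms that stand apart in the reactant are joined by a new bond on the product side.

What does the reactant look like around these bonds? Its ring runs C1, O7, C9, N3, S8 and closes back to C1. C1 is a carbonyl carbon: beside its ring neighbours O7 and S8, it carries an oxygen outside the ring. C9 has O7 and N3 as ring neighbours and carries a furan ring, joined through a carbon next to the furan oxygen. The other carbon next to that oxygen carries a second furan ring, joined through a carbon one atom removed from its own oxygen. S8 has two neighbours, N3 and C1. No atom of the reactant bears a formal charge.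

What stands on the product side? One molecule is carbon dioxide, built from C1, O7 and the carbonyl oxygen. In it, C1 has two neighbours, both oxygen, and C1-O7 rises to a double bond.

The other molecule is the nitrile sulfide, an open chain of C9, N3 and S8 on the furan substituent. C9 now has two neighbours, N3 and the furan carbon, and C9-N3 is drawn as a triple bond. S8 stands at the end of the chain, bonded to N3 alone. N3 bears a formal positive charge and S8 a formal negative charge.

Electronic energies in the gas phase are used throughout; reaction energies are differences between the separate, relaxed molecules of the two sides; one set of geometries, optimised at B3LYP-D3(BJ)/def2-SVP, serves both levels. This step's reaction energy is 13.2 kcal/mol at B3LYP-D3(BJ)/def2-SVP and 21.8 kcal/mol at ωB97M-V/def2-TZVP; the shift is +8.6 kcal/mol.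

For this class (261 counted steps), the median shift is +7.5 kcal/mol and eight of ten fall between +6.1 kcal/mol and +9.0 kcal/mol; this step, one of those counted, lies inside that span.

On a further step of the class, its reaction energy at B3LYP-D3(BJ)/def2-SVP plus 7.5 kcal/mol stands for the one at ωB97M-V/def2-TZVP, usually to within 1.5 kcal/mol, that span's farthest reach from its median; such a margin covers the move from one level to the other and says nothing of the error left at the second. For this step the rule yields 13.2 kcal/mol plus 7.5 kcal/mol, that is 20.7 kcal/mol; the calculation at ωB97M-V/def2-TZVP has 21.8 kcal/mol; 1.1 kcal/mol apart, inside the margin.

How often such an estimate holds was counted on some computed cases of the class; for further cases it may hold less often.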